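The bonds to make and break can be read from the structures in `O=[C:6]([N:3]=[N+:8]=[N-:4])[C:5](F)(F)F>>[N:4]#[N:8].O=[C:6]=[N:3][C:5](F)(F)F`: C5-N3 forms, while C5-C6 and N3-N8 break. The step drawn here, read from left to right, is a Curtius rearrangement.

What is the molecule on the left? It is a single molecule, `[N-:4]=[N+:8]=[N:3][C:6](=O)[C:5](F)(F)F`, and every atom of both products comes from it. C6 is a carbonyl carbon with three bonds as drawn: a double bond to oxygen, a single bond to C5 and a single bond to N3.

What is attached to C6 through N3? An azide group, a chain of three nitrogen atoms. N3 is bonded to C6, N8 stands in the middle of the chain, and N4 stands at its end. The chain is drawn with a double bond between N3 and N8 and a double bond between N8 and N4. N8 carries a formal positive charge, N4 a formal negative charge, and N3 carries no formal charge.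

What sits on the other side of C6? C5 is the carbon of a trifluoromethyl group. It bears three fluorine atoms, and its remaining bond goes to C6. The molecule has no hydrogen atom. The three carbon-fluorine bonds and the oxygen on C6 appear unchanged on both sides of the arrow.

What stands on the right? Two molecules, `[N:4]#[N:8]` and `O=[C:6]=[N:3][C:5](F)(F)F`, neither with a formal charge. The first is dinitrogen: N8-N4 rises to a triple bond, and N4 and N8 now bear no other atom. The second is trifluoromethyl isocyanate: C6-N3 rises to a double bond, C6 now bears two double bonds, one to oxygen and one to N3, and N3 now bears C5 where N8 stood.

Both barriers count from the reactant at its lowest located minimum, at B3LYP-D3(BJ)/def2-SVP, with geometries and harmonic frequencies of that level, as an ideal gas at 298.15 K and 1 atm; in this class one molecule passes through the saddle point. From electronic to Gibbs free energy a barrier adds three changes: zero-point energy, thermal enthalpy, and entropy times minus the temperature. This reaction's barrier: 41.0 kcal/mol in electronic energy, 36.5 kcal/mol in free energy; the correction is -4.5 kcal/mol. By itself the entropy term is -1.8 kcal/mol: on one molecule's way to the saddle point, translation and nearly all rotation stay as they were. In the 220 reactions counted for this class the median correction is -3.6 kcal/mol, four in five from -4.9 kcal/mol to -3.1 kcal/mol; here it lies inside that range. Among these reactions a correction of -3.6 kcal/mol brought the electronic barrier to the one in free energy, within a margin of 1.3 kcal/mol, in at least four cases in five. What the median correction gives here, 37.4 kcal/mol, misses the computed 36.5 kcal/mol by 0.9 kcal/mol: inside the margin. B3LYP-D3(BJ)/def2-SVP puts this step's electronic barrier too high: on the same geometries ωB97M-V/def2-TZVP gives 32.3 kcal/mol.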